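`C[CH:9]=[N+:2]=[N-:5].CCO[C:8]#[CH:1]>>CCO[C:8]1=[CH:1][N:5]=[N:2][C@@H:9]1C`

`C[CH:9]=[N+:2]=[N-:5].CC(C)[C:8]#[CH:1]>>CC(C)[C:8]1=[CH:1][N:5]=[N:2][C@H:9]1C`

The two reactions drawn here belong to one class: read from left to right, each is a 1,3-dipolar cycloaddition of a diazo compound to an alkyne.

The ethoxy member and the isopropyl member share the diazo partner: a chain of C9, N2 and N5, with a methyl group and a hydrogen on C9, a formal plus charge on N2 and a formal minus charge on N5. Each alkyne is terminal, with a hydrogen on C1. Bond changes are the same in both: C9-C8 forms, N5-C1 forms, C9-N2 drops to a single bond, and C8-C1 drops to a double bond. The one changed group sits on C8, an atom that takes a new bond: an ethoxy group joined through its oxygen in the ethoxy member, an isopropyl group joined through its central carbon in the isopropyl member. Each product is a five-membered ring of C9, N2, N5, C1 and C8, with a double bond between N2 and N5, and C9 is a saturated ring carbon bearing methyl and hydrogen.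

Two barriers that lie 1.0 kcal/mol or less apart count as too close to call; both members' barriers are counted from the separated molecules; one set of geometries, from the gas phase, serves both media; the numbers compared are electronic energies at B3LYP-D3(BJ)/def2-SVP.

The barriers in the gas phase are 9.6 kcal/mol for the ethoxy member and 13.2 kcal/mol for the isopropyl member; between the two lies a gap of 3.6 kcal/mol, the ethoxy member being the lower.

In a conductor-like polarizable continuum model of toluene, the ethoxy member has a barrier of 10.7 kcal/mol and the isopropyl member one of 13.9 kcal/mol: the ethoxy member has the lower barrier, by 3.2 kcal/mol.

The barriers move by +1.1 kcal/mol for the ethoxy member and by +0.7 kcal/mol for the isopropyl member between the gas phase and the conductor-like model of toluene; the gap, the isopropyl member's barrier less the ethoxy member's, goes from +3.6 kcal/mol to +3.2 kcal/mol: a move of 0.4 kcal/mol.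

With 559 pairs of 483 reactions of this class counted, barriers move by 0.9 kcal/mol in the median, gaps by 0.3 kcal/mol, each taken without its sign; in eight of ten pairs the gap moves by 0.7 kcal/mol at most; 402 of the pairs have a gap that is called in the gas phase: in the conductor-like model of toluene the order is kept in 374 of these, turned round in none and too close to call in 28; this pair is among those counted.

With a further pair of the class in view, the gap in the gas phase carries over to the conductor-like model of toluene as it is, within 0.7 kcal/mol in eight cases of ten; against a gap's 0.3 kcal/mol, a barrier's own median move is 0.9 kcal/mol: twice as much or more; these numbers leave aside how near the continuum model comes to the truth.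

Here the gap moves by 0.4 kcal/mol, which is within the allowance of 0.7 kcal/mol; the ethoxy member has the lower barrier in the gas phase and in the conductor-like model of toluene alike: the order holds.

How often such an estimate holds was counted on some computed cases of the class; for further cases it may hold less often.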